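Four atoms make up the ring in which the bonds change at the saddle point. The starting material is the single ring `c1ccncc1`. With labels it reads `[n:5]1[cH:2][cH:7][cH:6][cH:8][cH:3]1`: N5 is bonded to C2 and C3, C2 is bonded to C7, C7 to C6, C6 to C8, and C8 to C3. In the product `[N:5]1=[CH:3][C@H:8]2[C@@H:2]1[CH:7]=[CH:6]2` a new bond, C2-C8, forms across the ring. The product is thus bicyclic, and its rings share this bond. One of them holds C2, C7, C6 and C8 and is drawn with a double bond between C6 and C7. The other holds C2, N5, C3 and C8 and is drawn with a double bond between N5 and C3. C2 and C8 each keep their hydrogen, and every bond drawn at them in the product is single.

How high is the climb to a saddle point like this one, and where does the bicyclic product lie against the starting ring? A word on conventions is needed here: what follows is electronic energy at B3LYP-D3(BJ)/def2-SVP in the gas phase wherever nothing else is named, with each barrier counted from the minimum at the reactant end of the path. For the climb the calculation gives a barrier of 101.9 kcal/mol in electronic energy above the minimum at the reactant end of the path at B3LYP-D3(BJ)/def2-SVP in the gas phase. For the product it gives a reaction energy of 81.2 kcal/mol in electronic energy between the minima at the two ends of the path at B3LYP-D3(BJ)/def2-SVP in the gas phase.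

A synthetic chemist who meets such a number in a paper wants to know what happens to it when the method changes. How does the barrier move when the energies of the same optimised structures are taken again with other functionals?

The plain parent functional comes next. The calculation gives a barrier of 101.2 kcal/mol in electronic energy above the minimum at the reactant end of the path at B3LYP/def2-SVP//B3LYP-D3(BJ)/def2-SVP in the gas phase, and going from B3LYP-D3(BJ)/def2-SVP to B3LYP/def2-SVP//B3LYP-D3(BJ)/def2-SVP, in electronic energy in the gas phase, moves the barrier, counted from the minimum at the reactant end of the path, by 0.7 kcal/mol, which counts as about the same. The product comes out with a reaction energy of 80.4 kcal/mol in electronic energy between the minima at the two ends of the path at B3LYP/def2-SVP//B3LYP-D3(BJ)/def2-SVP in the gas phase.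

Then a different functional with a different basis set. The calculation gives a barrier of 97.0 kcal/mol in electronic energy above the minimum at the reactant end of the path at M06-2X/def2-TZVP//B3LYP-D3(BJ)/def2-SVP in the gas phase. As for the shift, going from B3LYP-D3(BJ)/def2-SVP to M06-2X/def2-TZVP//B3LYP-D3(BJ)/def2-SVP, in electronic energy in the gas phase, lowers the barrier, counted from the minimum at the reactant end of the path, by 4.9 kcal/mol. For the product it gives a reaction energy of 75.0 kcal/mol in electronic energy between the minima at the two ends of the path at M06-2X/def2-TZVP//B3LYP-D3(BJ)/def2-SVP in the gas phase.

One functional remains. Here the calculation gives a barrier of 95.7 kcal/mol in electronic energy above the minimum at the reactant end of the path at ωB97M-V/def2-TZVP//B3LYP-D3(BJ)/def2-SVP in the gas phase, and the product comes with a reaction energy of 72.8 kcal/mol in electronic energy between the minima at the two ends of the path at ωB97M-V/def2-TZVP//B3LYP-D3(BJ)/def2-SVP in the gas phase. Against the starting method, going from B3LYP-D3(BJ)/def2-SVP to ωB97M-V/def2-TZVP//B3LYP-D3(BJ)/def2-SVP, in electronic energy in the gas phase, lowers the barrier, counted from the minimum at the reactant end of the path, by 6.2 kcal/mol.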